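`C[CH:1]=[CH2:9].[H]/N=[CH:4]\[NH2:7]`

Student: How high is the barrier for putting propene into the carbon-nitrogen bond of this amidine, and how does the number differ from one level of theory to another?

Tutor: Begin with the bonds. C9-C4 forms, C1-N7 forms, and N7-C4 breaks. You can read all of that from the drawn reaction, `C[CH:1]=[CH2:9].[H]/N=[CH:4]\[NH2:7]>>[H]/N=[CH:4]\[CH2:9][CH:1](C)[NH2:7]`. The alkene `C[CH:1]=[CH2:9]` carries a methyl group on C1, and C9 is its methylene end. In `[H]/N=[CH:4]\[NH2:7]` the amino nitrogen N7 is attached to C4, the carbon of the imine group. In the product `[H]/N=[CH:4]\[CH2:9][CH:1](C)[NH2:7]` the two alkene carbons stand between C4 and N7: C9 is bonded to C4, and C1 holds the amino group and the methyl group. C1-C9 drops to a single bond. At the saddle point the reacting atoms C1, C9, C4 and N7 form a ring of four atoms.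

The saddle point and the minima on both sides were optimised at B3LYP-D3(BJ)/def2-SVP in the gas phase; the two further levels are single points on those structures. Two things are open. What does going to each of them do to the barrier? And how high is the barrier at each level?

A convention is needed before any number: energies are given in electronic energy at B3LYP-D3(BJ)/def2-SVP in the gas phase, unless something else is named, and a barrier is counted from the separated molecules.

The shifts come before the barriers themselves. Taking the levels one after another, set against B3LYP-D3(BJ)/def2-SVP, M06-2X/def2-TZVP//B3LYP-D3(BJ)/def2-SVP raises the barrier, counted from the separated molecules, by 3.8 kcal/mol, both in electronic energy in the gas phase. For the remaining level, set against B3LYP-D3(BJ)/def2-SVP, ωB97M-V/def2-TZVP//B3LYP-D3(BJ)/def2-SVP raises the barrier, counted from the separated molecules, by 3.7 kcal/mol, both in electronic energy in the gas phase.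

Now the barriers, in the same order of levels: with the saddle point and the minima on both sides kept as optimised at B3LYP-D3(BJ)/def2-SVP, the barrier in electronic energy above the separated molecules in the gas phase comes to 57.8 kcal/mol at B3LYP-D3(BJ)/def2-SVP, 61.6 kcal/mol at M06-2X/def2-TZVP and 61.5 kcal/mol at ωB97M-V/def2-TZVP.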